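The problem as set: glycolaldehyde and nitrous acid combine in one step, `[O:4]=[CH:9][CH2:1][OH:7].[OH:8][N:11]=[O:10]>>[OH:4][CH:9]([OH:7])[CH2:1][N+:11](=[O:10])[O-:8]`. How high is the barrier, and what is the reaction energy? The convention for the answer stands in the next sentences.

The RGD1 data set gives the saddle point and the energies: electronic energies at B3LYP-D3/TZVP in the gas phase, each side as the set optimised it, each molecule on its own. Ours, on the set's geometries, are the bond orders (Wiberg, IAO basis) and the IAO charges, at B3LYP-D3(BJ)/def2-SVP. The set assigned the saddle point to this reaction with a trained classifier, and it reports no path followed from it at a DFT level.

What has to be known at the start is which bonds change, and the drawn structures tell that. C1-N11 forms, C9-O7 forms and O4-H8 forms. C1-O7 breaks and O8-H8 breaks. In the reactant the hydroxyl oxygen O7 sits on C1, in the product on C9. The hydrogen H8 is bonded to O8 in the reactant and to O4 in the product. The reacting atoms form a ring of seven at the saddle point.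

How costly is such a step? The forecaster reasoned that shifting a hydroxyl oxygen between neighbouring carbons in a neutral closed-shell molecule would be intrinsically expensive. It reasoned that the nitrogen should be a weak nucleophile toward the carbon being abandoned, and that the cyclic arrangement would be tight with no assisting molecule. The calculation gives a barrier of 43.6 kcal/mol above the separate reactants. On the height: the blind forecast of 58.0 kcal/mol for the barrier lies 14.4 kcal/mol over the calculated value.

Where does O7 stand between its two carbons? The forecaster pictured the oxygen bridging both carbons about evenly, so that the new bond to C9 should be long. The saddle point shows C9-O7 at 1.63 Å at the transition state and C1-O7 at 1.87 Å. On this distance: the forecast of 1.95 Å for C9-O7 is 0.32 Å longer than the calculated value. On how the two bonds of O7 compare: C9-O7 and C1-O7 are about equally far along at the transition state.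

How far has the hydrogen left O8? The forecaster expected the transfer to be fairly advanced, with the old bond stretched but not broken. The calculation gives O8-H8 at 1.12 Å at the transition state. On this length: the forecast of 1.20 Å for O8-H8 is 0.08 Å longer than the calculated value and counts as a hit.

What of the other side of the saddle point? The calculation gives a reaction energy of -15.4 kcal/mol. For the way back it gives a reverse barrier of 59.0 kcal/mol above the product.

In short: a barrier of 43.6 kcal/mol above the separate reactants at B3LYP-D3/TZVP; a reaction energy of -15.4 kcal/mol at B3LYP-D3/TZVP.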